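`C1CC([CH2:7][CH2:8][O:1][CH:9]=[O:6])C1`

What does exchanging the group on C7 do to the barrier and to the transition state of the following reaction? The cyclobutyl member is drawn as `C1CC([CH2:7][CH2:8][O:1][CH:9]=[O:6])C1>>[OH:6][CH:9]=[O:1].C1CC([CH:7]=[CH2:8])C1`, the 4-(methoxycarbonyl)phenyl member as `COC(=O)c1ccc([CH2:7][CH2:8][O:1][CH:9]=[O:6])cc1>>COC(=O)c1ccc([CH:7]=[CH2:8])cc1.[O:1]=[CH:9][OH:6]`. In both, C7 bears the varied group and H7 and is bonded to C8, while C8 bears O1 of the formate unit, whose C9 carries O6. The varied group sits directly on C7, an atom that loses a bond. H7-O6 forms, H7-C7 and C8-O1 break, C7-C8 rises to a double bond, O1-C9 rises to a double bond and C9-O6 drops to a single bond, and the reacting atoms make a ring of six atoms at the transition state.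

From these structures one would expect the 4-(methoxycarbonyl)phenyl group to conjugate with the emerging double bond. The forecaster reasoned that its para ester group would also loosen the bond from C7 to H7. The cyclobutyl group was expected to give only weak support to the new double bond and to do nothing for H7. The forecaster concluded that the 4-(methoxycarbonyl)phenyl member would have the lower barrier. It judged that the gap would be moderate, since the charges at the transition state would be only partial.

Energies are given in electronic energy at ωB97M-V/def2-TZVP//B3LYP-D3(BJ)/def2-SVP in the gas phase, unless something else is named, and a barrier is counted from the reactant at its lowest located minimum. Turning to the two barriers: the blind forecast that the 4-(methoxycarbonyl)phenyl member would have the lower barrier holds: the barrier in electronic energy above the reactant at its lowest located minimum at ωB97M-V/def2-TZVP//B3LYP-D3(BJ)/def2-SVP in the gas phase for the cyclobutyl member, 53.0 kcal/mol, is higher than that for the 4-(methoxycarbonyl)phenyl member, 49.8 kcal/mol. The blind forecast of 3.0 kcal/mol for the gap by which the 4-(methoxycarbonyl)phenyl member would lie below the other, both barriers taken in electronic energy above the reactant at its lowest located minimum at ωB97M-V/def2-TZVP//B3LYP-D3(BJ)/def2-SVP in the gas phase, came out 0.2 kcal/mol too small, which counts as a hit. Set side by side, the barrier in electronic energy above the reactant at its lowest located minimum at ωB97M-V/def2-TZVP//B3LYP-D3(BJ)/def2-SVP in the gas phase of the cyclobutyl member lies 3.2 kcal/mol above that of the 4-(methoxycarbonyl)phenyl member.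

Now the two transition states. By bond order is meant the Wiberg bond order in the IAO basis, at B3LYP-D3(BJ)/def2-SVP. The varied group stands on C7. The bond to ask about next is H7-C7. The share of its change in bond order that H7-C7 has made at the transition state of the 4-(methoxycarbonyl)phenyl member, 58%, is larger than that at the transition state of the cyclobutyl member, 52%. H7 moves on to O6, and the share of its change in bond order that H7-O6 has made at the transition state of the cyclobutyl member, 45%, is smaller than that at the transition state of the 4-(methoxycarbonyl)phenyl member, 52%. At the other side of the ring stands C8-O1, and the share of its change in bond order that C8-O1 has made at the transition state of the cyclobutyl member, 60%, is larger than that at the transition state of the 4-(methoxycarbonyl)phenyl member, 52%. Within one member, C8-O1 and H7-O6 are about equally far along at the transition state of the 4-(methoxycarbonyl)phenyl member. Taking the step as a whole, the two members are about the same in the mean share of their change in bond order that the three forming and breaking bonds have made and the synchronicity, all at the transition state. The transition state is central in both members.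

As for where the step ends, the reaction energy in electronic energy between the separate, relaxed molecules of the two sides at ωB97M-V/def2-TZVP//B3LYP-D3(BJ)/def2-SVP in the gas phase for the cyclobutyl member, 17.3 kcal/mol, is higher than that for the 4-(methoxycarbonyl)phenyl member, 16.2 kcal/mol. For comparison, the barrier in electronic energy above the reactant at its lowest located minimum at B3LYP-D3(BJ)/def2-SVP in the gas phase for the cyclobutyl member, 49.3 kcal/mol, is higher than that for the 4-(methoxycarbonyl)phenyl member, 45.1 kcal/mol.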